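`CC[C:1]#[C:3][CH2:2][B:7](OC)OC.[CH2:6]=[O:8]`

The bonds of this step change in a ring of six atoms, C1, C3, C2, B7, O8 and C6, in the reaction `CC[C:1]#[C:3][CH2:2][B:7](OC)OC.[CH2:6]=[O:8]>>CC[C:1](=[C:3]=[CH2:2])[CH2:6][O:8][B:7](OC)OC`. The step drawn here, read from left to right, is a propargylboration of an aldehyde, in which the far end of the triple bond takes the carbonyl carbon over a ring of six. Two molecules stand on the left. One, `CC[C:1]#[C:3][CH2:2][B:7](OC)OC`, is a dimethyl boronic ester built on an internal alkyne: the carbon-carbon triple bond lies between C1 and C3, an ethyl group sits on C1, and C3 is joined through the methylene carbon C2 to the boron atom B7, which carries two methoxy groups. The other, `[CH2:6]=[O:8]`, is formaldehyde, with C6 as its carbon, bearing two hydrogens, and O8 as its oxygen. One molecule stands on the right, `[CH2:2]=[C:3]=[C:1](CC)[CH2:6][O:8][B:7](OC)OC`, which is an allene and a borate ester at once. Two bonds are new on that side. C1-C6 forms between the alkyne carbon that bears the ethyl group and the carbonyl carbon, and B7-O8 forms between boron and the carbonyl oxygen. One bond is gone: C2-B7 breaks. C3-C2 rises to a double bond, C1-C3 is drawn double in place of triple, and O8-C6 drops to a single bond. C1, C3 and C2 make up the allene, with C3 at its centre and C2 as its methylene end. O8 now stands between C6 and B7. No atom carries a formal charge on either side. A reaction energy here is the product side's energy less the reactant side's, taken between the separate, relaxed molecules of the two sides; the class is one in which two molecules become one; energies, geometries and harmonic frequencies alike come from B3LYP-D3(BJ)/def2-SVP, gas phase. This step has an electronic reaction energy of -51.2 kcal/mol; with zero-point energy it stands at -46.8 kcal/mol: a correction of +4.4 kcal/mol. Every vibration keeps some energy even at absolute zero, its zero-point energy; one molecule made from two has more vibrations than the two had together. Class aside, over 22,029 computed steps in which two molecules become one, none larger than 28 non-hydrogen atoms, the corrections have their median at +4.5 kcal/mol; +3.4 kcal/mol to +5.6 kcal/mol holds four in five; without a class to go by, the estimate is the electronic reaction energy plus 4.5 kcal/mol, give or take 1.1 kcal/mol. That count is mostly of cycloadditions, though, and a whole class of any kind can lie outside its margin. Within the class, over 34 counted steps, the correction has its median at +3.6 kcal/mol; +3.1 kcal/mol to +4.2 kcal/mol holds four of five; the step told here stands over that range. On a further step of the class the estimate of the reaction energy with zero-point energy is its electronic reaction energy plus 3.6 kcal/mol, give or take 0.6 kcal/mol (how far that range reaches from its median); both margins are on the correction between the two kinds of energy, neither on the level's own error. For this step the coarser estimate is -46.7 kcal/mol, the computed value -46.8 kcal/mol: 0.1 kcal/mol away, inside the coarser rule's margin of 1.1 kcal/mol. The class's rule on this step: -51.2 kcal/mol plus 3.6 kcal/mol gives -47.6 kcal/mol, 0.8 kcal/mol from the computed -46.8 kcal/mol, outside the class's margin of 0.6 kcal/mol; of the two the rule by the count of molecules lands nearer.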